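`C[C:2](C)=[CH:7]O.N[CH:6]=[O:1]`

Which groups sit at the reacting atoms? You have two methyl groups on C2, a hydroxyl group on C7 and an amino group on C6, in the step as drawn: `C[C:2](C)=[CH:7]O.N[CH:6]=[O:1]>>C[C:2]1(C)[C@@H:6](N)[O:1][C@@H:7]1O`. In this step, as in every member of its class, a carbon-carbon bond forms, a carbon-oxygen bond forms, a carbon-carbon double bond becomes a single bond and a carbon-oxygen double bond becomes a single bond; the members are steps that start from two molecules, all from a public data set and recomputed here. The class takes in which changing bonds share an atom and leaves out all else in a structure; in size the members go up to 10 non-hydrogen atoms.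

What are the two partners? One is an enol, whose carbon-carbon double bond joins C2 to C7. The other is formamide, where C6 carries one hydrogen and a double bond to O1. Which bonds change? C2-C6 forms, joining the enol carbon with the two methyl groups to the formamide carbon, and C7-O1 forms, joining the enol carbon with the hydroxyl group to the formamide oxygen. C2-C7 drops to a single bond, and C6-O1 drops to a single bond. What comes out? A ring of four atoms, an oxetane, closes through C2, C6, O1 and C7. C2 now bears its two methyl groups and two ring bonds. C6 and C7 each stand next to O1 in the ring, C6 with the amino group and one hydrogen, C7 with the hydroxyl group and one hydrogen. The drawing fixes the configuration at C6 and at C7.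

Barriers from the separated molecules, in electronic energy, in the gas phase, on geometries optimised at B3LYP-D3(BJ)/def2-SVP. Between M06-2X/def2-TZVP and ωB97M-V/def2-TZVP this step's barrier moves by -1.0 kcal/mol: from 49.9 kcal/mol to 48.9 kcal/mol. For that change the class's median is -1.5 kcal/mol over 193 steps computed alike; eight of ten lie between -2.3 kcal/mol and -0.9 kcal/mol; this step lies inside that span. For a next step computed alike expect the barrier at ωB97M-V/def2-TZVP within 0.8 kcal/mol of its barrier at M06-2X/def2-TZVP plus the class's median: eight of ten or more of the counted steps lay inside. Taken as it is, this step's barrier at M06-2X/def2-TZVP misses the one at ωB97M-V/def2-TZVP by 1.0 kcal/mol; the sum with the median, 48.4 kcal/mol, is 0.5 kcal/mol off, within the allowance. This step belongs to the 193 steps counted.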